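What could the forecaster see? It had the structures, the bonds that change, the level and the medium; it had no number of the calculation. The step as drawn is `CC[CH2:9][C:4](C)(C)[Se@:8](C)=[O:5]>>CC[CH:9]=[C:4](C)C.C[Se:8][OH:5]`. The step drawn here, read from left to right, is a selenoxide syn elimination. On the left, Se8 carries a methyl group and the doubly bonded O5, and it is joined to C4. C4 bears two methyl groups and is joined to C9, which carries H9, a second hydrogen and an ethyl group. The drawing alone tells what must change: H9-O5 forms, H9-C9 and C4-Se8 break, Se8-O5 drops to a single bond, and C9-C4 rises to a double bond.

From these structures the forecaster reasoned that a bond from selenium to a tertiary carbon should be weak. A trisubstituted double bond in the making should keep the barrier low. The forecaster thought that C4-Se8 should stretch at the transition state because selenium is large and polarizable. The forecaster pictured H9 in transit between C9 and O5, with the new bond to O5 partly formed. The forecaster concluded that a low barrier and a mostly intact framework should place the transition state early.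

Each of these claims needs its own number, so take them singly. Where is H9 on its way across? The path opens with an H9-C9 distance of 1.10 Å at the reactant end of the path and ends on an H9-O5 distance of 0.98 Å at the product end of the path. Between these ends lie an H9-C9 distance of 1.28 Å at the transition state and an H9-O5 distance of 1.35 Å. The forecast of 1.30 Å for H9-O5 proved 0.05 Å too short, which counts as a hit.

What of the bond to selenium, which needs a starting value as well as a value at the saddle point? For C4-Se8 the optimised structures have a C4-Se8 distance of 2.06 Å at the reactant end of the path and then a C4-Se8 distance of 2.58 Å at the transition state. The forecast of 2.40 Å for C4-Se8 proved 0.18 Å too short.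

Distances leave the cost open. How high is the saddle point, and how much of the answer hangs on the functional and the basis set? Unless the sentence names something else, read every energy as electronic energy at ωB97M-V/def2-TZVP on geometries from B3LYP-D3(BJ)/def2-SVP in the gas phase and every barrier as measured from the reactant at its lowest located minimum. With the saddle point and the minima on both sides kept as optimised at B3LYP-D3(BJ)/def2-SVP, the barrier in electronic energy above the reactant at its lowest located minimum in the gas phase comes to 17.0 kcal/mol at B3LYP-D3(BJ)/def2-SVP, 18.6 kcal/mol at B3LYP/6-31G(d), 19.1 kcal/mol at B3LYP-D3(BJ)/def2-TZVP, 22.6 kcal/mol at ωB97X-D/def2-SVP and 25.1 kcal/mol at ωB97M-V/def2-TZVP. The blind forecast of 20.0 kcal/mol for the barrier in electronic energy above the reactant at its lowest located minimum at ωB97M-V/def2-TZVP//B3LYP-D3(BJ)/def2-SVP in the gas phase proved 5.1 kcal/mol too low.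

How do the two sides of the step stand to each other? The calculation arrives at a reaction energy of 0.8 kcal/mol in electronic energy between the separate, relaxed molecules of the two sides at ωB97M-V/def2-TZVP//B3LYP-D3(BJ)/def2-SVP in the gas phase.

One question remains: how far have the bonds come at the saddle point? Lengths of different bonds cannot answer that on their own, so a common measure is needed. By bond order is meant the Wiberg bond order in the IAO basis, by charge the IAO charge, at B3LYP-D3(BJ)/def2-SVP. The computed structure has an H9-C9 bond order of 0.54 at the transition state, an H9-O5 bond order of 0.35 and a C4-Se8 bond order of 0.39. The bond order of C4-Se8 at the transition state, 0.39, is smaller than that of H9-C9, 0.54. And C9-C4, drawn single on the left and double on the right? It stands at a C9-C4 bond order of 1.28 at the transition state.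

Does charge move along with these bonds? For selenium the path has a charge of 1.04 e on Se8 at the reactant end of the path, then a charge of 0.65 e on Se8 at the transition state. For oxygen it has a charge of -0.88 e on O5 at the reactant end of the path, then a charge of -0.73 e on O5 at the transition state.

How many stages are there? The path runs in one stage, with a synchronicity of 0.94 at the transition state. Along the path H9-C9 and H9-O5 change together. Progress along each bond is the last thing to ask for. H9-O5 has covered 42% of the way to its product bond order at the transition state, and H9-C9 has covered 44% of the way to its product bond order. H9-C9 and H9-O5 are about equally far along at the transition state. C4-Se8 has covered 51% of the way to its product bond order at the transition state. The three forming and breaking bonds have made 46% of their change in bond order on average. The blind forecast that the transition state would be early does not hold: this is a central transition state.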